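The forecaster could see the structures of the reactants and the product, the bonds that change, the level, the medium and what was asked. It could see no number of the calculation. The step as drawn is `C/[CH:2]=[CH:4]/[CH:1]=[CH2:8].C[C:7](C=O)=[CH2:9]>>C[C@@H:2]1[CH:4]=[CH:1][CH2:8][CH2:9][C@:7]1(C)C=O`.

The step drawn here, read from left to right, is a Diels-Alder reaction.

Partner A is `[CH2:8]=[CH:1]/[CH:4]=[CH:2]/C`, which bears C1, C2, C4 and C8, and partner B is `[CH2:9]=[C:7](C)C=O`, which bears C7 and C9.

What does the drawing alone settle? C8-C9 and C2-C7 form. In the product a ring of six carbons closes. C1-C4 rises to a double bond, while C8-C1, C4-C2 and C9-C7 each drop to a single bond. C2 carries a methyl group, C7 carries a methyl group and a formyl group, and C8 and C9 are methylene ends.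

What would somebody expect from that much? The forecaster expected the methyl group to enrich partner A and the aldehyde group to draw density out of partner B. Electrons should then flow from partner A into the empty orbital of partner B. The forecaster reasoned that the largest orbital lobes would sit on C8 and C9. C8-C9 should therefore be the advanced bond at the transition state. The forecaster thought that the two carbons with the most substituents would meet at C2-C7, and that this should keep that distance long. C2-C7 should thus clearly be the longer of the two forming bonds.

What of the height of the climb and the place of the transition state? The forecaster expected the barrier to be raised by that same meeting of substituted carbons and by a loss of conjugation in partner B. It judged that the reaction would release much energy and that the forming bonds would still be long at the transition state. It assumed only slight distortion of the two partners. It concluded that the transition state should be early.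

How long are the forming bonds in the calculation? The optimised structure has C8-C9 measuring 2.02 Å at the transition state. The forecast of 2.08 Å for C8-C9 came out 0.06 Å too long, which counts as a hit. The other new bond appears as C2-C7 measuring 2.73 Å. The forecast of 2.58 Å for C2-C7 came out 0.15 Å too short, which counts as a hit. The path closes with C8-C9 measuring 1.54 Å at the product end of the path and C2-C7 measuring 1.59 Å.

The next question needs a yardstick: by bond order is meant the Wiberg bond order in the IAO basis, by charge the IAO charge, at B3LYP-D3(BJ)/def2-SVP. How far have the bonds come at the transition state? The two new bonds stand at C8-C9 with a bond order of 0.49 at the transition state and C2-C7 with a bond order of 0.16. Partner A has C1-C4 with a bond order of 1.34, C8-C1 with a bond order of 1.43 and C4-C2 with a bond order of 1.58. Partner B has C9-C7 with a bond order of 1.40. C8-C9 has made 48% of its change in bond order, and C2-C7 has made 17% of its change in bond order. The two forming bonds have made 33% of their change in bond order on average. The blind forecast that the transition state would be early holds: the transition state is early.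

Does the path have any halt along the way? Along the path the bonds change in one stage, and along the path C2-C7 lags behind C8-C9.

Which orbitals of the two partners stand closest in energy? The calculation places the HOMO of partner A at -6.2 eV at B3LYP-D3(BJ)/def2-SVP and the LUMO of partner B at -1.9 eV at B3LYP-D3(BJ)/def2-SVP. The gap from the HOMO of partner A to the LUMO of partner B at B3LYP-D3(BJ)/def2-SVP, 4.3 eV, is smaller than the gap from the HOMO of partner B to the LUMO of partner A at B3LYP-D3(BJ)/def2-SVP, 6.3 eV.

What remains is the energy of the step.

Unless something else is named, an energy here is an electronic energy at ωB97M-V/def2-TZVP on geometries from B3LYP-D3(BJ)/def2-SVP in the gas phase and a barrier is counted from the separated molecules.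

The step as a whole comes with a reaction energy of -40.0 kcal/mol in electronic energy between the separate, relaxed molecules of the two sides at ωB97M-V/def2-TZVP//B3LYP-D3(BJ)/def2-SVP in the gas phase.

What does it cost to bring the partners into the shape of the transition state, and what do they get back? The 16.0 kcal/mol of electronic energy to distort partner A, the 13.8 kcal/mol of electronic energy to distort partner B and the electronic interaction energy of -18.3 kcal/mol between them add up to the barrier of 11.5 kcal/mol in electronic energy above the separated molecules at B3LYP-D3(BJ)/def2-SVP in the gas phase.

How high, then, is the climb on the energies named at the outset of this question? The step has a barrier that comes to 19.1 kcal/mol in electronic energy above the separated molecules at ωB97M-V/def2-TZVP//B3LYP-D3(BJ)/def2-SVP in the gas phase. The blind forecast of 23.0 kcal/mol for the barrier in electronic energy above the separated molecules at ωB97M-V/def2-TZVP//B3LYP-D3(BJ)/def2-SVP in the gas phase came out 3.9 kcal/mol too high.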